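`CC[C:3]#[N+:1][O-:6].O=C/[CH:9]=[CH:7]/c1ccco1`

Start with the ring of atoms in which the bonds change: C3, N1 and O6 from one molecule, C9 and C7 from the other. At the saddle point these reacting atoms form a ring of five, and the aldehyde's carbonyl group there is s-cis to the reacting C7-C9 double bond. You can read the partners off the drawings. The one molecule, `CC[C:3]#[N+:1][O-:6]`, carries an ethyl group on C3, a formal positive charge on N1 and a formal negative charge on O6. The other, `O=C/[CH:9]=[CH:7]/c1ccco1`, has the aldehyde group on C9 and the furyl group on C7.

What has to happen? Two bonds form. C3-C7 forms, and O6-C9 forms. C3-N1 drops to a double bond, and C7-C9 drops to a single bond. You arrive at `CC[C:3]1=[N:1][O:6][C@@H:9](C=O)[C@@H:7]1c1ccco1`, in which the aldehyde-bearing carbon is joined to oxygen and the furyl-bearing carbon to C3.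

Where do the geometries come from? The saddle point and the minima on both sides of it were optimised at B3LYP-D3(BJ)/def2-SVP in the gas phase, and every other level you will meet is a single point on those geometries. Now you need a convention for the energies: unless something else is named, an energy here is an electronic energy at B3LYP-D3(BJ)/def2-SVP in the gas phase, and a barrier is counted from the separated molecules.

How high is the climb, and what does the ring closure give back? For the climb, the geometry's own level yields an 8.3 kcal/mol barrier in electronic energy above the separated molecules at B3LYP-D3(BJ)/def2-SVP in the gas phase. For the whole step it comes with a -31.6 kcal/mol reaction energy in electronic energy between the separate, relaxed molecules of the two sides at B3LYP-D3(BJ)/def2-SVP in the gas phase.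

What do you read if you keep the geometries and change the level? Take first the one whose name stands nearest. There you find a 16.9 kcal/mol barrier in electronic energy above the separated molecules at B3LYP/6-31G(d)//B3LYP-D3(BJ)/def2-SVP in the gas phase. As for the shift, set against B3LYP-D3(BJ)/def2-SVP, B3LYP/6-31G(d)//B3LYP-D3(BJ)/def2-SVP raises the barrier, counted from the separated molecules, by 8.5 kcal/mol, both in electronic energy in the gas phase. The step as a whole has a -26.6 kcal/mol reaction energy in electronic energy between the separate, relaxed molecules of the two sides at B3LYP/6-31G(d)//B3LYP-D3(BJ)/def2-SVP in the gas phase.

And the remaining level? Here the single points put an 11.4 kcal/mol barrier in electronic energy above the separated molecules at M06-2X/6-31G(d)//B3LYP-D3(BJ)/def2-SVP in the gas phase between the partners and the saddle point. The product side lies at a -42.7 kcal/mol reaction energy in electronic energy between the separate, relaxed molecules of the two sides at M06-2X/6-31G(d)//B3LYP-D3(BJ)/def2-SVP in the gas phase. How does this barrier stand against the one you began with? In the computed energies, set against B3LYP-D3(BJ)/def2-SVP, M06-2X/6-31G(d)//B3LYP-D3(BJ)/def2-SVP raises the barrier, counted from the separated molecules, by 3.0 kcal/mol, both in electronic energy in the gas phase.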